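Start with what is drawn. In `C[S@:4](=[O:8])[C:9](C)(C)[CH3:6]` the sulfur S4 carries a methyl group, the oxygen O8 and the quaternary carbon C9. C9 in turn holds three methyl groups, and one of them is C6 with the hydrogen H6. O8 and H6 are thus linked through S4, C9 and C6, and these five atoms make up the ring of the transition state.

The products are `C[S:4][OH:8]` and `[CH2:6]=[C:9](C)C`. To get there, H6-O8 forms and H6-C6 breaks, so the hydrogen moves from carbon to oxygen. C9-S4 breaks, which sets the two fragments apart. S4-O8 drops to a single bond, while C6-C9 rises to a double bond and becomes the alkene of the second product. Everything happens in the same step, with no reagent beside the sulfoxide itself.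

How high is the climb to that five-membered ring? And when someone quotes one number for it, which number is that? A convention has to come before any energy: what follows is electronic energy at ωB97M-V/def2-TZVP on geometries from B3LYP-D3(BJ)/def2-SVP in the gas phase wherever nothing else is named, with each barrier counted from the reactant at its lowest located minimum. For this step the calculation gives a barrier of 35.1 kcal/mol in electronic energy above the reactant at its lowest located minimum at ωB97M-V/def2-TZVP//B3LYP-D3(BJ)/def2-SVP in the gas phase.

That is one reading of a single saddle point. What do the other methods give for the very same structure? According to the calculations, on this one geometry the barrier in electronic energy above the reactant at its lowest located minimum in the gas phase comes to 22.4 kcal/mol at B3LYP-D3(BJ)/def2-SVP, 33.9 kcal/mol at M06-2X/def2-TZVP, 34.8 kcal/mol at ωB97X-D/def2-TZVP and 35.1 kcal/mol at ωB97M-V/def2-TZVP.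

How does the number move when the method is changed? In the calculation, going from B3LYP-D3(BJ)/def2-SVP to M06-2X/def2-TZVP//B3LYP-D3(BJ)/def2-SVP, in electronic energy in the gas phase, raises the barrier by 11.5 kcal/mol. Likewise, going from B3LYP-D3(BJ)/def2-SVP to ωB97X-D/def2-TZVP//B3LYP-D3(BJ)/def2-SVP, in electronic energy in the gas phase, raises the barrier by 12.4 kcal/mol.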